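`FC(F)(F)C(=C\Cl)/[CH:1]=[CH:3]\[CH:4]=[CH:2]/[CH3:7]`

Start with what sits where. C7 is a methyl carbon at one end of a chain of five carbons, C7, C2, C4, C3 and C1, and H7 is one of its hydrogens. At the other end, C1 carries one hydrogen. Next to C1 stands a carbon that bears the trifluoromethyl group and a double bond to a chlorine-bearing carbon. The reaction as drawn is `FC(F)(F)C(=C\Cl)/[CH:1]=[CH:3]\[CH:4]=[CH:2]/[CH3:7]>>FC(F)(F)/C(=C\Cl)[CH2:1]/[CH:3]=[CH:4]\[CH:2]=[CH2:7]`. In the same step, H7-C7 breaks and H7-C1 forms. C1-C3 and C2-C4 each drop to a single bond, while C7-C2 and C4-C3 each rise to a double bond.

The step drawn here, read from left to right, is a [1,5]-sigmatropic hydrogen shift.

From the structures one would expect the reactant to gain from a conjugated chain that runs through C1, and one would expect a saturated C1 to cut that chain. The forecaster reasoned that the step should therefore be uphill. The forecaster reasoned that an uphill step would push the transition state toward the product side, so that it should come late. It reasoned that the lost conjugation would also lift the barrier. The forecaster expected a single stage with no intermediate on the way. H7 would have to leave C7 and travel across before it could bond well to C1, so the forecaster expected H7-C7 to change earlier than H7-C1.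

Now the path. For what comes next, barriers are counted from the minimum at the reactant end of the path; unless something else is named they are given in electronic energy, in the gas phase, at B3LYP-D3(BJ)/def2-SVP. Bond orders are Wiberg bond orders in the IAO basis.

Watch H7 between C7 and C1: at 26% of the stretch of the path in which the bonds change the electronic energy at B3LYP-D3(BJ)/def2-SVP in the gas phase is 24.4 kcal/mol above the minimum at the reactant end of the path, with H7-C1 at 1.86 Å (bond order 0.10), H7-C7 at 1.13 Å (0.83).

Where does the transition state lie? The transition state comes at 53% of the stretch of the path in which the bonds change. For the character of that point, the blind forecast that the transition state would be late does not hold: the two forming and breaking bonds have made 50% of their change in bond order at the transition state, on average: by that measure (under 40% early, over 60% late) it is central; where it lies on the way, in per cent of the stretch, is another measure.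

How high is the climb? The calculation gives a barrier in electronic energy above the minimum at the reactant end of the path at ωB97M-V/def2-TZVP//B3LYP-D3(BJ)/def2-SVP in the gas phase that comes to 38.5 kcal/mol. The path's own profile has a barrier in electronic energy above the minimum at the reactant end of the path at B3LYP-D3(BJ)/def2-SVP in the gas phase that comes to 35.3 kcal/mol. The blind forecast of 37.0 kcal/mol for the barrier in electronic energy above the minimum at the reactant end of the path at B3LYP-D3(BJ)/def2-SVP in the gas phase came out 1.7 kcal/mol too high, which counts as a hit.

Do H7-C7 and H7-C1 change together or one after the other? The blind forecast that H7-C7 would change before H7-C1 along the path does not hold: along the path H7-C7 and H7-C1 change together. In numbers, H7-C7 reaches half of its change at 52% of the stretch of the path in which the bonds change, and H7-C1 reaches half of its change at 54% of that stretch. For the path as a whole, the blind forecast that the path would run in one stage holds: along the path the bonds change in one stage.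

Look again at H7 and its two carbons: at 75% of the stretch of the path in which the bonds change the electronic energy at B3LYP-D3(BJ)/def2-SVP in the gas phase is 25.5 kcal/mol above the minimum at the reactant end of the path, with H7-C1 at 1.15 Å (bond order 0.78), H7-C7 at 1.78 Å (0.13). At 75% of that stretch the path is not yet at its end: the energy there lies 21.3 kcal/mol above the minimum at the product end of the path. The whole step has a 4.2 kcal/mol reaction energy in electronic energy between the minima at the two ends of the path at B3LYP-D3(BJ)/def2-SVP in the gas phase.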